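`[H]/N=[C:7](/N)[C:1](=C=C)/[C-:9]=[O+:4]\[H]`

The bonds to be made and broken are named by the atom labels C1, O4, C7 and C9 of the reaction `[H]/N=[C:7](/N)[C:1](=C=C)/[C-:9]=[O+:4]\[H]>>[H]/N=[C:7](/N)[C:9]([OH:4])=[C:1]=C=C`. What changes in this step is this: a carbon-carbon bond forms, a carbon-carbon bond breaks, a carbon-carbon single bond becomes a double bond and a carbon-oxygen double bond becomes a single bond; the class of this step holds steps that start from one molecule, taken from a public data set and computed anew, that share one pattern of such changes with it. The sorting looks at the changing bonds and at which of them share an atom, at nothing beyond in the molecule; the members hold up to 10 non-hydrogen atoms. The reactant is one open-chain molecule. C1 has three carbon neighbours: C7, C9 and an unlabelled carbon joined to it by a double bond, and that carbon is double-bonded in turn to a terminal methylene carbon, which makes an allene unit. C7 is the centre of an amidine group, with a double bond to an imino nitrogen bearing one hydrogen and a single bond to an amino nitrogen. C9 is bonded to two atoms, C1 and O4, and bears the formal negative charge. O4 bears one hydrogen and the formal positive charge. C9-C7 forms and C7-C1 breaks. C9-O4 drops to a single bond and C9-C1 rises to a double bond. At the saddle point, C1, C7 and C9 form a ring of three atoms, and O4 lies outside it. The product carries no formal charges: C9 now bears the amidine group and a hydroxyl group, and C1 stands in a chain of three cumulated double bonds that ends in the methylene carbon. In this class one molecule passes through the saddle point; level, geometries and harmonic frequencies: B3LYP-D3(BJ)/def2-SVP, gas phase; both barriers count from the minimum at the reactant end of the path. To the electronic barrier is added the change in zero-point energy, the energy that a molecule's vibrations keep even at absolute zero. This step's barrier: 32.7 kcal/mol in electronic energy, 31.2 kcal/mol with zero-point energy; the correction is -1.5 kcal/mol. Over 46 counted steps of the class: a median correction of -1.1 kcal/mol, -1.9 kcal/mol to -0.7 kcal/mol for four in five; this step's correction lies inside that range. On a further step of the class take 1.1 kcal/mol off the electronic barrier and keep a margin of 0.8 kcal/mol: that held in at least four of five counted steps. For this step the median correction gives 31.6 kcal/mol, the computed barrier 31.2 kcal/mol: a gap of 0.4 kcal/mol, inside the margin.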